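`CC(C)=C(C)C[CH:9]=[O:2].[H][H]`

Both reactions start from an aldehyde and a hydrogen molecule, and both end at a primary alcohol. In each, Ha-Hb breaks, C9-Hb forms, O2-Ha forms and C9-O2 drops to a single bond, all in the same step, with the reacting atoms in a ring of four atoms. The two reactions are `CC(C)=C(C)C[CH:9]=[O:2].[H][H]>>CC(C)=C(C)C[CH2:9][OH:2]` and `CC(C)(N)[CH:9]=[O:2].[H][H]>>CC(C)(N)[CH2:9][OH:2]`.

Read the two drawings side by side and one thing differs: the group on C9. In one reaction it is a dimethylbutenyl group, with a methylene between C9 and the carbon-carbon double bond. In the other it is an aminopropyl group, a carbon bearing two methyl groups and an amino group, joined straight to C9. The change sits directly on C9, an atom that gains a bond. Does a swap at that position move the barrier, and by how much? Does it alter how far each bond has got at the transition state? And where does each reaction end?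

Start with the barrier, and first the terms: energies are given in electronic energy at ωB97M-V/def2-TZVP//B3LYP-D3(BJ)/def2-SVP in the gas phase, unless something else is named, and a barrier is counted from the complex of the two partners. In the calculation, from the 2-aminopropan-2-yl member to the 2,3-dimethylbut-2-enyl member the barrier in electronic energy above the complex of the two partners at ωB97M-V/def2-TZVP//B3LYP-D3(BJ)/def2-SVP in the gas phase goes up by 1.7 kcal/mol, from 65.9 kcal/mol to 67.6 kcal/mol.

Now the two transition states, one bond at a time. For the progress of each bond, bond orders are Wiberg bond orders in the IAO basis, at B3LYP-D3(BJ)/def2-SVP. The group stands on C9. The bond to ask about next is C9-Hb, measured against the breaking Ha-Hb. On the carbon side, at the transition state of the 2,3-dimethylbut-2-enyl member, C9-Hb is less advanced than Ha-Hb, and at the transition state of the 2-aminopropan-2-yl member, Ha-Hb is further along than C9-Hb.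

O2 sits beside C9 and takes up Ha. How far has O2-Ha come against Ha-Hb? On the oxygen side, Ha-Hb is further along than O2-Ha at the transition state of the 2,3-dimethylbut-2-enyl member, and at the transition state of the 2-aminopropan-2-yl member, O2-Ha is less advanced than Ha-Hb.

How do the shares of change and the evenness of the bonds compare across the pair? The two members are about the same in the mean share of their change in bond order that the three forming and breaking bonds have made, the share of its change in bond order that C9-Hb has made, the share of its change in bond order that O2-Ha has made, the share of its change in bond order that Ha-Hb has made and the synchronicity, all at the transition state. Where on the path does each saddle point stand? Here the transition state is central in both members.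

And where does the step end, once the alcohol has formed? On that count, the reaction energy in electronic energy between the minima at the two ends of the path at ωB97M-V/def2-TZVP//B3LYP-D3(BJ)/def2-SVP in the gas phase for the 2,3-dimethylbut-2-enyl member, -22.1 kcal/mol, is higher than that for the 2-aminopropan-2-yl member, -23.9 kcal/mol.

Alongside these figures, the calculation has a barrier for the 2,3-dimethylbut-2-enyl member of 68.3 kcal/mol in electronic energy above the complex of the two partners at B3LYP-D3(BJ)/def2-SVP in the gas phase. Beside it stands a barrier for the 2-aminopropan-2-yl member of 65.7 kcal/mol in electronic energy above the complex of the two partners at B3LYP-D3(BJ)/def2-SVP in the gas phase.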